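`CC(C)(C)[C@H:5]1[C:6](=O)[CH:8]=[C:9]1C(F)(F)F`

C6-C5, C6-C8, C9-C5 and C8-C9 are the four bonds to watch in `CC(C)(C)[C@H:5]1[C:6](=O)[CH:8]=[C:9]1C(F)(F)F>>CC(C)(C)/[CH:5]=[C:9](/C(F)(F)F)[CH:8]=[C:6]=O`. The step drawn here, read from left to right, is an electrocyclic ring opening of a cyclobutenone to a vinylketene. The starting material has a four-membered carbon ring, running C5, C6, C8, C9 and back to C5. C6 is the ketone carbon and carries the oxygen. C8 carries one hydrogen and is tied to C9 by the ring's double bond. C9 carries the trifluoromethyl group and has its single bond to C5. C5 is the saturated ring carbon: it carries one hydrogen and the tert-butyl group, and it is the stereocentre of the molecule as drawn. Of the four bonds, one has to go: C6-C5 breaks, between the ketone carbon and the stereocentre. No bond forms between atoms that were apart. The other three change order in the same step: C6-C8 rises to a double bond, C9-C5 rises to a double bond, and C8-C9 drops to a single bond. The product has no ring. What is new in it is a ketene end, where C6 bears the oxygen and a double bond to C8, and an alkene between C5 and C9, where C5 bears its hydrogen and tert-butyl group and C9 bears its trifluoromethyl group and the ketene arm. As drawn, the tert-butyl and trifluoromethyl groups stand on opposite sides of that new double bond, and C5 has stopped being a stereocentre. Both barriers are electronic energies in the gas phase, counted from the reactant at its lowest located minimum, on geometries from B3LYP-D3(BJ)/def2-SVP. This step's barrier reads 30.4 kcal/mol at B3LYP-D3(BJ)/def2-SVP and 33.2 kcal/mol at ωB97M-V/def2-TZVP, a move by +2.8 kcal/mol. Eight of ten of the 578 steps of its class computed alike show a move between +2.4 kcal/mol and +4.4 kcal/mol, with a median of +3.4 kcal/mol: this step lies inside that span. What to allow for on a next step of this class computed alike: 1.0 kcal/mol around the barrier at B3LYP-D3(BJ)/def2-SVP with the class's median added, as in eight of ten or more of these steps. This step's own sum, 33.8 kcal/mol, misses its barrier at ωB97M-V/def2-TZVP by 0.6 kcal/mol: within the allowance.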